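`c1(-c2ccc(OC)cc2)c[s:4][c:2]([NH:5][C:1]([c:8]2[cH:7]cc([o:3]2)[N+]([O-])=O)=[O:9])n1`

Let us start at the carbonyl carbon C1, which carries O9 and, through C8, the furan ring with its nitro group on the ring carbon beyond O3. Across the moving bond, N5 holds H5 and, through C2, the thiazole ring, and that ring carries a methoxyphenyl group at its other end. Here is the whole molecule on the board: `c1(-c2ccc(OC)cc2)c[s:4][c:2]([NH:5][C:1]([c:8]2[cH:7]cc([o:3]2)[N+]([O-])=O)=[O:9])n1`. The step is a turn around the carbon-nitrogen bond in an N-aryl amide. The moving part is C1-N5, and we track everything that hangs on its two ends. The origin of both geometries and energies is OrbMol v2, a neural network potential.

The forecaster had the kind of step, the drawing and a short note on the start, and no number, and reasoned that the barrier came mainly from breaking the donation of the nitrogen lone pair into the carbonyl. The forecaster weighed the thiazole, which drew on that same lone pair and pulled the barrier down, against the nitrofuran, which made the carbonyl electron-hungry and pushed it back up, and settled on an anilide-like value, raised a little for a well-stabilised start. The start looked flat and fully conjugated to the forecaster, with a favourable contact between S4 and O9 and a weak attraction from H5 toward O3. Rotation, the forecaster reasoned, lost both contacts and pushed the thiazole against the furan ring, forcing the rings out of plane, and the end had to lie clearly uphill, by more than in a simple anilide. At the saddle point the forecaster pictured the nitrogen pyramidalising and its lone pair leaving the carbonyl while still partly serving the thiazole. The forecaster judged that C1-N5 stretched, yet stayed a little shorter than a pure single bond to an amine nitrogen, the acyl carbon being electron-poor.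

Now we turn to the calculation and write down the two ends of the rotation. The side of O9 is held by C2 at the start and by H5 at the end. The measure is gas-phase electronic energy, from the starting form. The climb comes to a barrier of 19.5 kcal/mol. The path was followed from one initial conformer. The guess for the barrier, 17.0 kcal/mol, turned out 2.5 kcal/mol too low. The end lies 6.8 kcal/mol above the start. For the end minus the start the guess stood at 6.0 kcal/mol, 0.8 kcal/mol too low. That leaves a return barrier of 12.7 kcal/mol.

Then we walk along the path atom by atom. What happens at the moving bond? C1-N5 comes to 1.44 Å in the transition state, against 1.36 Å at the start and 1.38 Å at the end. For the axis at the saddle point the guess, 1.44 Å, equals what was computed. How does the nitrogen sit? The angle sum at N5 is 360° at the start, about 350° at the transition state and 357° at the end. How do the torsions run? At the start the torsion angle O9-C1-N5-H5 is about 180°, at the saddle point 78°, at the end about 5°. The torsion O9-C1-N5-C2 goes from about 0° through -63° at the transition state to about -155°. At the transition state both groups on N5 lean toward O9, one on each face of the carbonyl plane. Only one of the two ways over the top was calculated. Next we look at the two rings. A turn about C2-N5 comes with the motion. The twist about C2-N5 (zero when flat) reads about 25° at the transition state, against about 0° at the start and about 35° at the end. C1-C8 is 1.48 Å at the start, 1.47 Å at the transition state and 1.48 Å at the end. At the start the departure from flat about C1-C8 is about 5°, at the saddle point about 0°, at the end about 25°. What becomes of the contact we drew between H5 and O3? The distance H5···O3 stands at 3.2 Å in the transition structure, against 2.3 Å at the start and 3.8 Å at the end. OrbMol v2 approximates ωB97M-V in def2-TZVPD.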